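`FC(F)c1cc[c:6]([N+:5]#[C-:8])cc1`

C6-C8 forms and C6-N5 breaks: one bond has to be made and one broken, both at the same ring carbon. The reactant is `FC(F)c1cc[c:6]([N+:5]#[C-:8])cc1`. Here the ring carbon C6 holds N5, which carries a formal plus charge, and C8 stands at the end of the chain with a formal minus charge. The product is `FC(F)c1cc[c:6]([C:8]#[N:5])cc1`, where C6 holds C8, N5 is the end atom, and no formal charges are left. The six-membered ring and the difluoromethyl group opposite C6 look the same on both sides, and every atom apart from C6, N5 and C8 keeps its neighbours. Nothing is added and nothing leaves.

As drawn, from left to right, this step is a rearrangement of an isocyanide to a nitrile.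

The saddle point and the minima on both sides were optimised at B3LYP-D3(BJ)/def2-SVP. Every other level here is a single point on those structures. As a synthetic chemist, I have a few plain questions about this one saddle point. What does each change of level do to the barrier? How high is the barrier at each level? And what happens to the reaction energy?

Barriers are counted from the reactant at its lowest located minimum; unless something else is named they are given in electronic energy, in the gas phase, at B3LYP-D3(BJ)/def2-SVP.

Begin with the level that differs from the geometry's own in its basis set alone: set against B3LYP-D3(BJ)/def2-SVP, B3LYP-D3(BJ)/def2-TZVP//B3LYP-D3(BJ)/def2-SVP lowers the barrier, counted from the reactant at its lowest located minimum, by 2.8 kcal/mol, both in electronic energy in the gas phase. Two levels remain, and they share one basis set and differ in functional. Here is the shift for the first of them: set against B3LYP-D3(BJ)/def2-SVP, B3LYP/6-31G(d)//B3LYP-D3(BJ)/def2-SVP lowers the barrier, counted from the reactant at its lowest located minimum, by 3.4 kcal/mol, both in electronic energy in the gas phase. The second has its own shift: set against B3LYP-D3(BJ)/def2-SVP, M06-2X/6-31G(d)//B3LYP-D3(BJ)/def2-SVP lowers the barrier, counted from the reactant at its lowest located minimum, by 3.8 kcal/mol, both in electronic energy in the gas phase.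

Now for the heights themselves, in the same order. For the climb from C6 bearing N5 to the saddle point, the calculation starts from a 42.3 kcal/mol barrier in electronic energy above the reactant at its lowest located minimum at B3LYP-D3(BJ)/def2-SVP in the gas phase. The single point with the other basis set comes out with a 39.6 kcal/mol barrier in electronic energy above the reactant at its lowest located minimum at B3LYP-D3(BJ)/def2-TZVP//B3LYP-D3(BJ)/def2-SVP in the gas phase. The first of the pair sharing a basis set has a 39.0 kcal/mol barrier in electronic energy above the reactant at its lowest located minimum at B3LYP/6-31G(d)//B3LYP-D3(BJ)/def2-SVP in the gas phase. The second of that pair has a 38.5 kcal/mol barrier in electronic energy above the reactant at its lowest located minimum at M06-2X/6-31G(d)//B3LYP-D3(BJ)/def2-SVP in the gas phase.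

That leaves the two ends of the step, with the saddle point out of the picture. Between the reactant and the product, the geometry's own level yields a reaction energy in electronic energy between the separate, relaxed molecules of the two sides at B3LYP-D3(BJ)/def2-SVP in the gas phase that comes to -19.1 kcal/mol. The single point with the other basis set yields a reaction energy in electronic energy between the separate, relaxed molecules of the two sides at B3LYP-D3(BJ)/def2-TZVP//B3LYP-D3(BJ)/def2-SVP in the gas phase that comes to -20.7 kcal/mol. The pair sharing a basis set comes next, beginning with a reaction energy in electronic energy between the separate, relaxed molecules of the two sides at B3LYP/6-31G(d)//B3LYP-D3(BJ)/def2-SVP in the gas phase that comes to -21.3 kcal/mol. Its second member closes the series with a reaction energy in electronic energy between the separate, relaxed molecules of the two sides at M06-2X/6-31G(d)//B3LYP-D3(BJ)/def2-SVP in the gas phase that comes to -19.5 kcal/mol.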